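The ring in which the bonds change can be read off the reaction as drawn: `N#CC/[CH:4]=[S+:1]/[O-:9].COC(=O)C[C:8]#[CH:3]>>COC(=O)C[C:8]1=[CH:3][C@@H:4](CC#N)[S:1][O:9]1`. The step drawn here, read from left to right, is a 1,3-dipolar cycloaddition of a sulfine (a thiocarbonyl oxide) to an alkyne. This sulfine has two forms, and this step starts from the one with the larger group on carbon across from the oxygen; its barrier and reaction energy count from that form alone. Around the ring stand S1, O9, C8, C3 and C4, five atoms from two molecules: partner A is `N#CC/[CH:4]=[S+:1]/[O-:9]`, which bears S1, C4 and O9, and partner B is `[CH:3]#[C:8]CC(=O)OC`, which bears C3 and C8. In partner A, S1 is drawn with a formal positive charge and O9 with a formal negative one, and C4 carries a hydrogen and a methylene that bears the cyano group. In partner B, C3 is the alkyne end with its hydrogen, while C8 carries a methylene joined to the ester group. Two bonds form, C4-C3 and O9-C8. C4-S1 is drawn double on the left and single on the right; C3-C8 is drawn triple on the left and double on the right.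

To follow these bonds along the path, note that charges are IAO charges and bond orders are Wiberg bond orders in the IAO basis, at B3LYP-D3(BJ)/def2-SVP. How long are the new bonds at the saddle point, how far has each come, and does the path pass through an intermediate on the way? The optimised structure has C4-C3 at 2.15 Å and O9-C8 at 2.28 Å at the transition state. The closed ring has C4-C3 at 1.51 Å at the product end of the path and O9-C8 at 1.36 Å. In bond order, the bond order of O9-C8 at the transition state, 0.24, is smaller than that of C4-C3, 0.38. C4-C3 stands at 38% of its change in bond order at the transition state, and O9-C8 stands at 23% of its change in bond order. The two forming bonds have made 30% of their change in bond order on average, with a synchronicity of 0.76 at the transition state. The bonds drawn as multiple in the partners show a bond order of 1.33 for C4-S1 at the transition state and a bond order of 2.48 for C3-C8. The saddle point is early, and the path has a single stage.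

What does it cost to bend each partner into that shape, and how high is the barrier? Energies are given in electronic energy at ωB97X-D/def2-SVP//B3LYP-D3(BJ)/def2-SVP in the gas phase and a barrier is counted from the separated molecules, unless something else is named. The electronic distortion energy of partner B at B3LYP-D3(BJ)/def2-SVP in the gas phase, 9.1 kcal/mol, is smaller than that of partner A, 13.5 kcal/mol. Set against these costs stands an electronic interaction energy of -15.8 kcal/mol between the two distorted partners at the transition state at B3LYP-D3(BJ)/def2-SVP in the gas phase. For the step itself, the calculation gives a barrier that comes to 12.3 kcal/mol in electronic energy above the separated molecules at ωB97X-D/def2-SVP//B3LYP-D3(BJ)/def2-SVP in the gas phase. Beside it stands a barrier that comes to 6.7 kcal/mol in electronic energy above the separated molecules at B3LYP-D3(BJ)/def2-SVP in the gas phase. Where does the step end? It ends with a reaction energy of -75.5 kcal/mol in electronic energy between the separate, relaxed molecules of the two sides at ωB97X-D/def2-SVP//B3LYP-D3(BJ)/def2-SVP in the gas phase. Oxidised sulfur needs a larger basis than def2-SVP. On the same geometries the more reliable ωB97M-V/def2-TZVP gives this step a barrier of 17.3 kcal/mol and a reaction energy of -58.9 kcal/mol.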